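What the forecaster had: the two structures, the bonds that change, the level, the medium and the question. What it did not have: any number of the calculation.

The step as drawn: `O=[N+]([O-])c1ccc([N:6]=[N+:2]=[N-:9])cc1.C[C:3]#[C:1]Br>>C[c:3]1[n:6](-c2ccc([N+](=O)[O-])cc2)[n:2][n:9][c:1]1Br`. As drawn, from left to right, this step is a 1,3-dipolar cycloaddition of an azide to an alkyne. Partner A is `[N-:9]=[N+:2]=[N:6]c1ccc([N+](=O)[O-])cc1`, which bears N2, N6 and N9, and partner B is `C[C:3]#[C:1]Br`, which bears C1 and C3.

Reading the drawing: N6 carries the aryl ring with its para nitro group, C3 carries the methyl group, and C1 carries the bromine. N6-C3 and N9-C1 are the two bonds that form. The ring drawn in the product has five atoms, three nitrogens and two carbons.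

The forecaster reasoned that the nitro group would drain density from N6 and, mistakenly, that this would leave it the weaker nucleophile; in an azide the substituted nitrogen is the more nucleophilic end. On that mistaken premise, the forecaster expected the terminal nitrogen N9, in fact the electrophilic end, to be the richer end of the dipole. It reasoned that the bromine would pull density from C1 and make it the more electrophilic alkyne carbon. The forecaster concluded that N9-C1 would be the shorter bond at the saddle point and that N6-C3 would be noticeably longer. Both distances should lie outside bonding range.

The forecaster argued that a strongly exothermic step should not have a late saddle point. It judged that the distortion needed from both partners would keep the saddle point from being early. The forecaster concluded that the transition state would be central.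

For the height of the climb, the forecaster reasoned that the linear azide would have to bend and the alkyne would have to distort toward its ring shape before the new bonds gave anything back. It expected only partial help from the aryl ring and the halogen, and it thought the methyl group would add a small cost.

Now the calculation. The path runs in one stage. The optimised saddle point has a single imaginary frequency of 381i cm-1.

Lengths next. The optimised structure has an N6-C3 distance of 2.31 Å at the transition state. The forecast of 2.30 Å for N6-C3 came out 0.01 Å too short, which counts as a hit. The other new bond comes in with an N9-C1 distance of 2.12 Å. The forecast of 2.15 Å for N9-C1 came out 0.03 Å too long, which counts as a hit. For scale, the path ends with an N6-C3 distance of 1.37 Å at the product end of the path and an N9-C1 distance of 1.36 Å.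

How far have the bonds come at the saddle point? By bond order is meant the Wiberg bond order in the IAO basis, by charge the IAO charge, at B3LYP-D3(BJ)/def2-SVP. The structure carries N6-C3 with a bond order of 0.22 at the transition state and N9-C1 with a bond order of 0.31. Inside the partners it has N2-N9 with a bond order of 2.14 and C3-C1 with a bond order of 2.44. N6-C3 stands at 18% of its change in bond order, and N9-C1 stands at 24% of its change in bond order. On average the two forming bonds stand at 21% of their change in bond order. The blind forecast that the transition state would be central does not hold: this is an early transition state.

On to energies. The level is ωB97M-V/def2-TZVP//B3LYP-D3(BJ)/def2-SVP in the gas phase and the energies are given in electronic energy, unless something else is named; a barrier is counted from the separated molecules. Across the whole step the calculation has a reaction energy in electronic energy between the separate, relaxed molecules of the two sides at ωB97M-V/def2-TZVP//B3LYP-D3(BJ)/def2-SVP in the gas phase that comes to -72.6 kcal/mol.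

Now the orbitals of the separated partners. The gap from the HOMO of partner A to the LUMO of partner B at B3LYP-D3(BJ)/def2-SVP, 7.4 eV, is larger than the gap from the HOMO of partner B to the LUMO of partner A at B3LYP-D3(BJ)/def2-SVP, 4.2 eV. At the saddle point, partner B has given up 0.05 e of charge at the transition state, and partner A has taken up 0.05 e of charge at the transition state.

Next comes the split into distortion and interaction. The 18.2 kcal/mol of electronic energy to distort partner A, the 11.3 kcal/mol of electronic energy to distort partner B and the electronic interaction energy of -13.5 kcal/mol between them add up to the barrier of 16.0 kcal/mol in electronic energy above the separated molecules at B3LYP-D3(BJ)/def2-SVP in the gas phase.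

The headline figure from the calculation is a 21.6 kcal/mol barrier in electronic energy above the separated molecules at ωB97M-V/def2-TZVP//B3LYP-D3(BJ)/def2-SVP in the gas phase. The blind forecast of 23.0 kcal/mol for the barrier in electronic energy above the separated molecules at ωB97M-V/def2-TZVP//B3LYP-D3(BJ)/def2-SVP in the gas phase came out 1.4 kcal/mol too high, which counts as a hit.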